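`N/[CH:2]=[C:8](/O)C[C:7](O)=[O:6]`

Two bonds have to be made in this step: C7-C8 forms and C2-O6 forms. No bond of the drawn skeleton is cut outright. C8-C2 drops to a single bond, and C7-O6 drops to a single bond.

What do the structures look like? The reactant is `N/[CH:2]=[C:8](/O)C[C:7](O)=[O:6]`, an open chain. C2 carries the amino group and is doubly bonded to C8, which carries a hydroxyl group. One methylene group links C8 to C7, the carbon of the acid group, and O6 is its doubly bonded oxygen. The product is `N[CH:2]1[O:6][C:7]2(O)C[C:8]21O`. C7, the methylene carbon and C8 now make up a ring of three atoms, and C2, O6, C7 and C8 make up a second ring of four atoms that shares the C7-C8 edge.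

Which atoms have to meet at the saddle point? C2, C8, C7 and O6, the two ends of each double bond. There the reacting atoms form a ring of four atoms.

Under which convention are the energies given? Throughout, the level is B3LYP-D3(BJ)/def2-SVP in the gas phase and the energies are given in electronic energy, unless something else is named; a barrier is counted from the minimum at the reactant end of the path.

How high is the climb where the geometries were found? The calculation gives a barrier of 71.8 kcal/mol in electronic energy above the minimum at the reactant end of the path at B3LYP-D3(BJ)/def2-SVP in the gas phase. Where does the bicyclic product lie against the open chain? The calculation gives a reaction energy of 53.1 kcal/mol in electronic energy between the minima at the two ends of the path at B3LYP-D3(BJ)/def2-SVP in the gas phase.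

What remains when the same functional is taken in its plain form on these geometries? The calculation gives a barrier of 71.9 kcal/mol in electronic energy above the minimum at the reactant end of the path at B3LYP/def2-SVP//B3LYP-D3(BJ)/def2-SVP in the gas phase. Against the starting value, going from B3LYP-D3(BJ)/def2-SVP to B3LYP/def2-SVP//B3LYP-D3(BJ)/def2-SVP, in electronic energy in the gas phase, moves the barrier, counted from the minimum at the reactant end of the path, by 0.0 kcal/mol, which counts as about the same. For the two ends of the path it gives a reaction energy of 52.4 kcal/mol in electronic energy between the minima at the two ends of the path at B3LYP/def2-SVP//B3LYP-D3(BJ)/def2-SVP in the gas phase.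

What does the other functional, with its own basis set, give? The calculation puts the climb at a barrier of 70.5 kcal/mol in electronic energy above the minimum at the reactant end of the path at ωB97M-V/def2-TZVP//B3LYP-D3(BJ)/def2-SVP in the gas phase. The product end comes with a reaction energy of 48.0 kcal/mol in electronic energy between the minima at the two ends of the path at ωB97M-V/def2-TZVP//B3LYP-D3(BJ)/def2-SVP in the gas phase. As for the shift of the climb, going from B3LYP-D3(BJ)/def2-SVP to ωB97M-V/def2-TZVP//B3LYP-D3(BJ)/def2-SVP, in electronic energy in the gas phase, lowers the barrier, counted from the minimum at the reactant end of the path, by 1.4 kcal/mol.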